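In `Br[c:1]1[cH:5][cH:8]o[cH:2]1` the five-membered ring holds one oxygen and four carbons, and the bromine stands on C1. C1 has C2 on one side, a ring carbon bonded to the oxygen, and C5 on the other, a ring carbon with one hydrogen. C8 lies between C5 and the oxygen, so C2 and C8 are the two carbons that flank the oxygen. In `C/[CH:7]=[CH:3]/C=[O+]/[B-](F)(F)F` the carbon-carbon double bond joins C7, which carries a methyl group, to C3, which carries the carbonyl carbon. The oxygen of that carbonyl group is bonded to boron trifluoride, and as drawn it has a formal positive charge and the boron a formal negative one.

The step as drawn is `Br[c:1]1[cH:5][cH:8]o[cH:2]1.C/[CH:7]=[CH:3]/C=[O+]/[B-](F)(F)F>>C[C@@H:7]1[C@H:8]2O[C@H:2]([C:1](Br)=[CH:5]2)[C@H:3]1/C=[O+]/[B-](F)(F)F`. The furan ring supplies the diene, running C2, C1, C5, C8 along the chain, and C7 and C3 are the two alkene carbons that meet its ends. Two new bonds form, C8-C7 and C2-C3: the methyl-bearing carbon joins C8, and the carbon with the carbonyl group joins C2, the neighbour of the bromine-bearing C1. C7-C3 drops to a single bond. In the furan ring, C8-C5 and C1-C2 drop to single bonds and C5-C1 rises to a double bond.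

The product is `C[C@H:7]1[C@H:3](/C=[O+]/[B-](F)(F)F)[C@@H:2]2O[C@H:8]1[CH:5]=[C:1]2Br`. Its double bond lies between C1 and C5, with bromine on C1 and hydrogen on C5. The oxygen now bridges C2 and C8, and C2, C3, C7 and C8 each carry four single bonds. A new six-membered carbon ring runs through C1, C2, C3, C7, C8 and C5, and the methyl group and the carbonyl group stand on neighbouring atoms of it. As drawn on both sides, boron trifluoride stays bonded to the carbonyl oxygen.

At the transition state the reacting atoms form a ring of six atoms, and its shape is exo, with the carbonyl group s-trans to the C7-C3 double bond and boron anti. How high does the barrier to this one saddle point stand?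

Each number in a solvent rests on single points at the gas-phase geometries, in electronic energy at B3LYP-D3(BJ)/def2-SVP, and is set against the gas phase; the barrier is counted from the complex of the two partners; up to 0.5 kcal/mol counts as about the same. For this exo saddle point the calculation finds a barrier of 18.0 kcal/mol in the gas phase. The conductor-like model lowers the barrier by 4.3 kcal/mol in acetonitrile and lowers it by 2.3 kcal/mol in toluene. SMD lowers the barrier by 4.8 kcal/mol in acetonitrile and lowers it by 2.5 kcal/mol in toluene. The conductor-like model and SMD lie within 0.5 kcal/mol of each other in the barrier, for each solvent. By charge is meant the IAO charge.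

The labelled atoms are the four carbons of the furan ring, C1, C2, C5 and C8, and the two alkene carbons C3 and C7; at them C8-C7 and C2-C3 form, C5-C1 rises to a double bond, and C8-C5, C1-C2 and C7-C3 drop to single bonds. The labelled atoms bear 0.15 e more charge, whatever its sign, at the transition state than at the reactant end of the path. In every 100 steps computed alike whose labelled atoms bear over 0.10 e more charge, signs aside, at the transition state, acetonitrile in the conductor-like model lowers the barrier in 64, raises it in 16 and leaves it about the same in 20: this step belongs to the 64 with the lower barrier; in SMD acetonitrile lowers this step's barrier.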